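Let us begin with what we can read off the board. Here is one reaction as drawn: `CO[C:1]([CH:9]=[CH2:4])=[CH2:7].FC(F)[CH:6]=[O:5]>>CO[C:1]1=[CH:9][CH2:4][C@@H:6](C(F)F)[O:5][CH2:7]1`. The diene `[CH2:4]=[CH:9][C:1](=[CH2:7])OC` carries a methoxy group on C1, and the aldehyde `[O:5]=[CH:6]C(F)F` carries a difluoromethyl group on C6. The second reaction keeps that diene and brings in the aldehyde `CC(=O)OC[CH:6]=[O:5]`, with an acetoxymethyl group on C6. Two bonds form, C4-C6 and C7-O5. Along the way C9-C1 rises to a double bond, while C4-C9, C1-C7 and C6-O5 each drop to a single bond. The group we change sits directly on C6, an atom that gains a bond.

The forecaster reasoned that a stronger pull of electrons away from C6 would bring a lower barrier. It thought that the empty orbital of the carbonyl would then sit lower and meet the filled orbital of the diene better. The two fluorine atoms should pull strongly on C6, and the ester oxygen of the acetoxymethyl group, which the forecaster mistakenly took to be more distant (like the fluorines, it sits on the carbon next to C6), should pull only mildly. The forecaster expected the difluoromethyl member to have the lower barrier, and it expected the mild pull of the acetoxymethyl group to keep the gap in check.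

From here on, energies are given in electronic energy at ωB97M-V/def2-TZVP//B3LYP-D3(BJ)/def2-SVP in the gas phase and a barrier is counted from the separated molecules, unless something else is named. Each member's transition state is the exo one; the endo paths are not compared here. On the order of the two members, the blind forecast that the difluoromethyl member would have the lower barrier holds: the barrier in electronic energy above the separated molecules at ωB97M-V/def2-TZVP//B3LYP-D3(BJ)/def2-SVP in the gas phase for the difluoromethyl member, 24.2 kcal/mol, is lower than that for the acetoxymethyl member, 29.8 kcal/mol. As for the size of the gap, the blind forecast of 2.5 kcal/mol for the gap by which the difluoromethyl member would lie below the other, both barriers taken in electronic energy above the separated molecules at ωB97M-V/def2-TZVP//B3LYP-D3(BJ)/def2-SVP in the gas phase, came out 3.1 kcal/mol too small. Put member against member, the barrier in electronic energy above the separated molecules at ωB97M-V/def2-TZVP//B3LYP-D3(BJ)/def2-SVP in the gas phase of the acetoxymethyl member lies 5.6 kcal/mol above that of the difluoromethyl member.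

Now we walk over to the two transition states, and we need one convention for them: the charges are IAO charges and the bond orders are of Wiberg's kind, in the IAO basis, at B3LYP-D3(BJ)/def2-SVP. Along the path, the transition state is central in both members. We start with the bond at the carbon that carries the group, where C4-C6 at the transition state of the difluoromethyl member, 2.01 Å, is longer than that bond at the transition state of the acetoxymethyl member, 1.97 Å. Staying on that same carbon, the calculation has 0.11 e on C6 at the transition state of the difluoromethyl member and 0.13 e on C6 at the transition state of the acetoxymethyl member. For the other forming bond and the other reacting atoms, the two members are about the same in the C7-O5 distance, the charge on C4, the charge on C7 and the charge on O5, all at the transition state.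

Where does the step end? The reaction energy in electronic energy between the separate, relaxed molecules of the two sides at ωB97M-V/def2-TZVP//B3LYP-D3(BJ)/def2-SVP in the gas phase for the difluoromethyl member, -33.4 kcal/mol, is lower than that for the acetoxymethyl member, -27.4 kcal/mol. Last, we return to the barriers, where the barrier in electronic energy above the separated molecules at B3LYP-D3(BJ)/def2-SVP in the gas phase for the acetoxymethyl member, 22.3 kcal/mol, is higher than that for the difluoromethyl member, 17.0 kcal/mol.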